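The forecaster thought first of a cycloaddition inside one chain. The starting molecule is `CC(=O)/[CH:4]=[CH:2]/COC/[CH:8]=[CH:3]/[CH:7]=[CH2:9]`. It carries a butadiene unit, C8, C3, C7 and C9, and an enone double bond, C4-C2, with the methyl ketone on C4. A chain of methylene, oxygen and methylene joins C2 to C8. In the product `CC(=O)[C@@H:4]1[CH2:9][CH:7]=[CH:3][C@@H:8]2COC[C@H:2]21` a five-membered ring with the oxygen is fused to a six-membered carbon ring.

How high should the climb be? The forecaster reasoned that the ketone would help the double bond to accept electrons from the diene. It expected this to bring the climb down. The forecaster argued that the diene bears no helping substituent and that the tether would force an awkward angle of approach. It also expected the trans ring junction to cost something extra.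

Which of the new bonds should be the shorter at the saddle point? The forecaster reasoned that the tether would pull C8 and C2 toward each other. It thought that the pull of the carbonyl group would add to this, since C2 should have the larger share of the accepting orbital. C9-C4 was expected to be the longer contact.

Where on the way should the saddle point lie? The forecaster judged that both contacts would still be long and that the diene would not yet have its final form. It concluded that the saddle point would be central.

Now the calculation, with geometry coming before energy. The trans saddle point, with the ketone's carbonyl group s-cis to the C4-C2 double bond, has a C9-C4 distance of 2.46 Å at the transition state. For that contact, the forecast of 2.35 Å for C9-C4 is 0.11 Å shorter than the calculated value and counts as a hit.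

The tethered pair comes next, and the optimised structure shows a C8-C2 distance of 2.04 Å. The forecast of 2.15 Å for C8-C2 is 0.11 Å longer than the calculated value and counts as a hit.

What does the climb cost? A convention has to be fixed: unless something else is named, an energy here is an electronic energy with zero-point energy at ωB97M-V/def2-TZVP on geometries from B3LYP-D3(BJ)/def2-SVP in the gas phase, and a barrier is counted from the reactant at its lowest located minimum. The computed path passes over a 23.6 kcal/mol barrier in electronic energy with zero-point energy above the reactant at its lowest located minimum at ωB97M-V/def2-TZVP//B3LYP-D3(BJ)/def2-SVP in the gas phase. On this height, the blind forecast of 24.0 kcal/mol for the barrier in electronic energy with zero-point energy above the reactant at its lowest located minimum at ωB97M-V/def2-TZVP//B3LYP-D3(BJ)/def2-SVP in the gas phase lies 0.4 kcal/mol over the calculated value and counts as a hit. On the far side lies a reaction energy in electronic energy with zero-point energy between the separate, relaxed molecules of the two sides at ωB97M-V/def2-TZVP//B3LYP-D3(BJ)/def2-SVP in the gas phase that comes to -29.4 kcal/mol.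

How far have the bonds come at the top? One definition is needed: by bond order is meant the Wiberg bond order in the IAO basis, by charge the IAO charge, at B3LYP-D3(BJ)/def2-SVP. Between C9 and C4, C9-C4 has made 28% of its change in bond order at the transition state. Between C8 and C2, C8-C2 has made 45% of its change in bond order. Across the pair, the two forming bonds have made 37% of their change in bond order on average. As to the place of the saddle point on the path, the blind forecast that the transition state would be central does not hold: the transition state is early.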